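Hand me `CC=[N+]=[N-]` and `C/C=C/C1CCC1`: which of the four ring products drawn from this pair has the lowest barrier standing in front of it?

The drawing alone sets out the fork, so start with the atoms. Path 4 is written out with its labels: `C[CH:1]=[N+:7]=[N-:3].C/[CH:4]=[CH:8]/C1CCC1>>C[C@@H:1]1[N:7]=[N:3][C@H:4](C)[C@H:8]1C1CCC1`. The diazo compound carries its methyl group on C1, with N7 in the middle of the chain and N3 at its end. The alkene has C4, which holds a methyl group, and C8, which holds the cyclobutyl ring. On path 4, C1-C8 and N3-C4 form, and a ring of five atoms closes: C1, N7, N3, C4 and C8. Path 3 makes the same two bonds and ends at `C[C@H]1N=N[C@H](C)C1C1CCC1`, a different stereoisomer from `C[C@@H]1N=N[C@H](C)[C@H]1C1CCC1`.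

Now turn the alkene round: `C[CH:1]=[N+:7]=[N-:3].C/[CH:4]=[CH:8]/C1CCC1>>C[C@@H:1]1[N:7]=[N:3][C@H:8](C2CCC2)[C@H:4]1C`. Here C1-C4 and N3-C8 form, and the cyclobutyl ring ends up on the ring carbon bonded to N3. Path 1 ends at `C[C@H:4]1[C@H:1](C)[N:7]=[N:3][C@@H:8]1C1CCC1`. Path 2 makes the same two bonds and ends at `C[C@@H:4]1[C@H:1](C)[N:7]=[N:3][C@H:8]1C1CCC1`, again a different stereoisomer. On all four paths, C1-N7 drops to a single bond, and the double bond between C4 and C8 drops to a single bond.

That leaves three open questions. How far have the new bonds come at each transition state? How high is each barrier? And what do the four products look like in energy?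

Take the transition states in turn, each with its reacting atoms in a ring of five atoms. For what comes next, charges are IAO charges and bond orders are Wiberg bond orders in the IAO basis, at B3LYP-D3(BJ)/def2-SVP. The transition state is early in all four paths. On path 4, on average the two forming bonds stand at 32% of their change in bond order at the transition state of path 4, and at the transition state of path 4, C1-C8 and N3-C4 are about equally far along. Path 4 also shows a synchronicity of 0.93 at the transition state of path 4. Path 3 makes the same pair of bonds, and on average the two forming bonds stand at 32% of their change in bond order at the transition state of path 3. There, C1-C8 and N3-C4 are about equally far along at the transition state of path 3, and path 3 shows a synchronicity of 0.95 at the transition state of path 3.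

Over on the other pairing, on average the two forming bonds stand at 32% of their change in bond order at the transition state of path 1, and path 1 shows a synchronicity of 0.90 at the transition state of path 1. For path 2, on average the two forming bonds stand at 33% of their change in bond order at the transition state of path 2, and the structure shows a synchronicity of 0.92 at the transition state of path 2.

Now the charges on the two alkene carbons, with path 4 and path 1 set side by side. Path 4 has C8 with a charge of -0.15 e at the transition state of path 4, and path 1 has C8 with a charge of -0.16 e at the transition state of path 1. At the methyl-bearing carbon, path 4 has C4 with a charge of -0.15 e at the transition state of path 4, and path 1 has C4 with a charge of -0.14 e at the transition state of path 1.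

Next comes the height of each climb. For all of this, unless the sentence names something else, read every energy as electronic energy at ωB97M-V/def2-TZVP on geometries from B3LYP-D3(BJ)/def2-SVP in the gas phase and every barrier as measured from the separated molecules. Path 4 has a 15.2 kcal/mol barrier in electronic energy above the separated molecules at ωB97M-V/def2-TZVP//B3LYP-D3(BJ)/def2-SVP in the gas phase on path 4. Path 1 has a 15.7 kcal/mol barrier in electronic energy above the separated molecules at ωB97M-V/def2-TZVP//B3LYP-D3(BJ)/def2-SVP in the gas phase on path 1. Path 2 has a 16.6 kcal/mol barrier in electronic energy above the separated molecules at ωB97M-V/def2-TZVP//B3LYP-D3(BJ)/def2-SVP in the gas phase on path 2. Path 3 has a 17.2 kcal/mol barrier in electronic energy above the separated molecules at ωB97M-V/def2-TZVP//B3LYP-D3(BJ)/def2-SVP in the gas phase on path 3.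

Put path 4 and path 1 side by side, one from each pairing of atoms. The barrier in electronic energy above the separated molecules at ωB97M-V/def2-TZVP//B3LYP-D3(BJ)/def2-SVP in the gas phase of path 4 and that of path 1 lie 0.5 kcal/mol apart, which counts as about the same. Path 4 and path 1 lie too close to name a winner.

Paths 3 and 4 make the same two bonds, C1-C8 and N3-C4, and differ in the product's stereochemistry. From path 3 to path 4 the barrier in electronic energy above the separated molecules at ωB97M-V/def2-TZVP//B3LYP-D3(BJ)/def2-SVP in the gas phase goes down by 2.0 kcal/mol, from 17.2 kcal/mol to 15.2 kcal/mol. Paths 1 and 2 share their two bonds as well, and the barrier in electronic energy above the separated molecules at ωB97M-V/def2-TZVP//B3LYP-D3(BJ)/def2-SVP in the gas phase on path 2, 16.6 kcal/mol, and that on path 1, 15.7 kcal/mol, are about the same. Across the two pairings, from path 2 to path 4 the barrier in electronic energy above the separated molecules at ωB97M-V/def2-TZVP//B3LYP-D3(BJ)/def2-SVP in the gas phase goes down by 1.4 kcal/mol, from 16.6 kcal/mol to 15.2 kcal/mol. The whole series shows a range of 2.0 kcal/mol between the lowest and the highest value of the barrier in electronic energy above the separated molecules at ωB97M-V/def2-TZVP//B3LYP-D3(BJ)/def2-SVP in the gas phase in the series.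

Now the products, each a ring of five atoms with two neighbouring nitrogens joined by a double bond. In rising order of the reaction energy in electronic energy between the separate, relaxed molecules of the two sides at ωB97M-V/def2-TZVP//B3LYP-D3(BJ)/def2-SVP in the gas phase: path 4, -42.5 kcal/mol, and path 1, -42.4 kcal/mol, about the same; path 3, -41.2 kcal/mol, and path 2, -40.5 kcal/mol, about the same.

Does the reaction energy go along with the barrier here?

Among the four paths, in every pair that differs in both, the lower barrier in electronic energy above the separated molecules at ωB97M-V/def2-TZVP//B3LYP-D3(BJ)/def2-SVP in the gas phase goes with the lower reaction energy between the separate, relaxed molecules of the two sides.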